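Reactant end of the path, every bond still as drawn: `CCC(=O)c1cccc(-[c:3]2[n:2][s:9][c:1](=O)[o:4]2)c1>>CCC(=O)c1cccc([C:3]#[N+:2][S-:9])c1.O=[C:1]=[O:4]`. The step drawn here, read from left to right, is a loss of carbon dioxide from a 1,3,4-oxathiazol-2-one to a nitrile sulfide.

Take the left side atom by atom. It is a single neutral molecule: a benzene ring with two substituents standing meta to each other, a propanoyl group (an ethyl ketone) and a five-membered heterocycle. Walk round the heterocycle from the carbon that holds the benzene ring: C3, then N2, then S9, then C1, then O4, and back to C3. That makes five ring atoms: carbon, nitrogen, sulfur, carbon, oxygen.

Now what each reacting atom bears. C3 carries the aryl group as its one substituent outside the heterocycle. The benzene carbons on either side of the attachment point carry hydrogen, and the propanoyl group sits one position further round, on a ring carbon meta to that attachment point. C1 carries an exocyclic carbonyl oxygen, unlabelled. N2, S9 and O4 carry nothing outside the heterocycle.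

The right side has two molecules. One is the aryl nitrile sulfide: the benzene ring and its propanoyl group come across as drawn, C3 is joined to N2 by a triple bond, N2 has a formal plus charge, and S9 stands at the end of the chain with a formal minus charge. The other is carbon dioxide, with C1 at the centre between O4 and the formerly exocyclic carbonyl oxygen.

Comparing the two sides, two bonds break, C3-O4 and S9-C1, and no bond forms between atoms that were apart. Cutting both splits the heterocycle into two fragments, a chain of C3, N2 and S9 and a unit of C1 and O4. The nitrogen-sulfur bond stays in place. C3-N2 remains and is drawn as a triple bond on the right. C1-O4 remains and rises to a double bond. The propanoyl group has no bond in this list.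

Counted from the minimum at the reactant end of the path, the energies are electronic, at B3LYP-D3(BJ)/def2-SVP in the gas phase; how far a bond has come is measured by the share made of its change in Wiberg bond order from end to end of the path. The barrier comes to 33.9 kcal/mol, the reaction energy to +8.3 kcal/mol. The saddle point has C3-O4 at 2.05 Å (bond order 0.27) and S9-C1 at 2.19 Å (bond order 0.53). The 144 steps of its class, computed alike, have a median of 62% for how far the two breaking bonds have come at the saddle point, and eight of ten lie between 61% and 62%; here it is 62% on the mean: this step lies at the upper edge of that span, within a point of its end. Halved at the median of their reaction energies, +8.4 kcal/mol, these steps show a median of 62% at the saddle points of the less uphill half and of 62% in the other half: within a point of each other: in this class the two halves do not part; this step is of the less uphill half. Its class beside two others computed alike, in the order of their median reaction energies; each gives that median and the median of how far the bonds have come at the saddle points: a 1,3-dipolar cycloaddition of an azomethine imine to an alkyne, 57 steps: -58.7 kcal/mol, 24%; a selenoxide syn elimination, 35 steps: -6.7 kcal/mol, 46%; this step's class, 144 steps: +8.4 kcal/mol, 62%. Of every 100 steps of this step's class 100 have the bond in C3-O4's place further along at the saddle point, 0 the one in S9-C1's place, and in 0 the two are level or no call can be made; in this step C3-O4 is the further along. A next step of this step's class has one point to allow for around the class's median: eight of ten or more of its steps keep within that. On the same geometries the more reliable ωB97M-V/def2-TZVP gives this step a barrier of 41.4 kcal/mol and a reaction energy of +17.5 kcal/mol. At ωB97M-V/def2-TZVP the median reaction energy for this step's class would be about +17 kcal/mol in place of +8.4 kcal/mol.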